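`C[Si](C)(C)[C:3]1=[C:1](Cl)[C:4](=[O:8])[C:7](=[O:5])[O:9]1>>C[Si](C)(C)[C:3]([C:1](Cl)=[C:4]=[O:8])=[O:9].[C-:7]#[O+:5]`

`CC(C)[C:3]1=[C:1](Cl)[C:4](=[O:8])[C:7](=[O:5])[O:9]1>>CC(C)[C:3]([C:1](Cl)=[C:4]=[O:8])=[O:9].[C-:7]#[O+:5]`

One class holds both reactions shown: taken from left to right as drawn, either one is a loss of carbon monoxide from a furan-2,3-dione to an alpha-oxoketene.

The single change between the two structures is the group on C3: a trimethylsilyl group in the trimethylsilyl member, an isopropyl group in the isopropyl member. On the left-hand side of each reaction stands one molecule, a five-membered ring of C3, C1, C4, C7 and O9, with chlorine on C1 and carbonyl oxygens O8 on C4 and O5 on C7. On the right-hand side stand two molecules: an open-chain alpha-oxoketene, in which C3 is a carbonyl carbon bonded to C1 and C4 is the ketene carbon, and carbon monoxide, made up of C7 and O5. In both reactions the O9-C7 and C7-C4 bonds are gone, and the ring with them. The right-hand side joins no pair of atoms that stood unbonded on the left-hand side. Among the bonds that remain, O9-C3 rises to a double bond, C4-C1 rises to a double bond, C1-C3 drops to a single bond, and C7-O5 rises to a triple bond. On each side the changed group is bonded to C3, itself an atom whose bonds change. On the left-hand side, C7 stands two bonds from C3, through O9.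

Which member has the lower, that is the more negative, reaction energy is said only for differences above 1.0 kcal/mol; at neither level is a structure relaxed again: reactants and products stand as optimised at B3LYP-D3(BJ)/def2-SVP; only the level changes; the reaction energies stay electronic and in the gas phase; both reaction energies are defined alike: the difference between the separate, relaxed molecules of the two sides, with the left-hand side subtracted.

The trimethylsilyl member has a reaction energy of 23.2 kcal/mol at M06-2X/def2-TZVP, the isopropyl member one of 19.4 kcal/mol: the isopropyl member is lower in reaction energy by 3.8 kcal/mol.

At ωB97M-V/def2-TZVP, 22.8 kcal/mol is computed as the reaction energy of the trimethylsilyl member, 19.0 kcal/mol as that of the isopropyl member; the isopropyl member's reaction energy is the lower of the two, by 3.8 kcal/mol.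

Run the isopropyl member's reaction forwards and the trimethylsilyl member's backwards, on paper: the energy of that exchange is the isopropyl member's reaction energy less the trimethylsilyl member's.

Between M06-2X/def2-TZVP and ωB97M-V/def2-TZVP the shifts in reaction energy are -0.4 kcal/mol for the trimethylsilyl member, -0.4 kcal/mol for the isopropyl member; the difference is -3.8 kcal/mol both times: unchanged to the tenth.

Within the class (345 counted pairs from 238 reactions), by size, reaction energies shift by 0.6 kcal/mol in the median and differences change by 0.2 kcal/mol; eight in ten differences change by no more than 0.7 kcal/mol; ranking is possible at M06-2X/def2-TZVP for 197 pairs: at ωB97M-V/def2-TZVP the ranking comes out the same in 184, opposite in none, too close to call in 13; that count includes this pair.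

For a pair of the class that was not counted, estimate the difference at ωB97M-V/def2-TZVP by the one at M06-2X/def2-TZVP; eight times out of ten the two lie within 0.7 kcal/mol; the lower member stays the lower in 184 of 197 pairs that can be ranked; the 0.2 kcal/mol of a difference compares with 0.6 kcal/mol for a reaction energy on its own: at least double; the accuracy of either level is not what these counts test.

The rule holds exactly here: the difference is the same to the tenth at both settings; at M06-2X/def2-TZVP as at ωB97M-V/def2-TZVP, the lower reaction energy belongs to the isopropyl member.

How often such an estimate holds was counted on some computed cases of the class; for further cases it may hold less often.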